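Seeing `CC(=O)OCC(C)(N)O` set beside `CC(C)(O)OCC(N)=O`, the forecaster thought at once of a methyl group handed from one carbon to another while a proton crosses between two oxygens. The labelled equation makes the bookkeeping plain: `C[C:7](OC[C:1](N)([OH:3])[CH3:5])=[O:8]>>C[C:7](OC[C:1](N)=[O:3])([OH:8])[CH3:5]`. C1 carries the amino group, the hydroxyl group O3-H3 and the methyl carbon C5. C7 is the ester carbonyl carbon, with O8 as its carbonyl oxygen. C1-C5 breaks and C5-C7 forms. O3-H3 breaks and O8-H3 forms. C1-O3 rises to a double bond, and C7-O8 drops to a single bond.

The forecaster reasoned that O3 would push toward C1 as it gives up its proton, and that the methyl group would be expelled with carbanion-like character. It reasoned that this methyl group would add to C7, whose oxygen would be taking up the proton meanwhile. The forecaster pictured the reacting atoms closing a ring, and it thought that the ring would keep the geometry feasible but would do nothing for the cost of moving a saturated carbon between two carbons. To the forecaster a methyl group was a poor migrating group, since it has no lone pair and no pi system that could support a bridged position. Both partial bonds to C5 were therefore expected to be long and weak, with the forming one guessed slightly longer than the breaking one. The amino group on C1 and the ether oxygen on C7 were expected to help only slightly. A very high barrier was the expected outcome. The forecaster argued that the energy change overall should be close to neutral, and that the saddle point should therefore lie near the middle of the path.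

Now to the optimised saddle point, where the reacting atoms form a ring of six atoms. The new carbon-carbon contact comes out as C5-C7 measuring 2.19 Å at the transition state. The forecast of 2.20 Å for C5-C7 was 0.01 Å too long, which counts as a hit. The old bond to the methyl carbon starts as C1-C5 measuring 1.53 Å at the reactant end of the path, and the saddle point has C1-C5 measuring 2.26 Å at the transition state. On this distance, the forecast of 2.15 Å for C1-C5 was 0.11 Å too short, which counts as a hit. The guess that the forming bond would be slightly longer than the breaking one did not hold, however: C1-C5 is the longer. The proton sits between its two oxygens with O3-H3 measuring 1.08 Å and O8-H3 measuring 1.36 Å.

How far have the bonds come at that point? A word on terms: by bond order is meant the Wiberg bond order in the IAO basis, by charge the IAO charge, at B3LYP-D3(BJ)/def2-SVP. On the carbon side, C1-C5 has made 66% of its change in bond order at the transition state, and C5-C7 has made 40% of its change in bond order. For the proton, O3-H3 has made 36% of its change in bond order, and O8-H3 has made 35% of its change in bond order. The calculation adds that on average the four forming and breaking bonds stand at 44% of their change in bond order. As to where the saddle point lies, the blind forecast that the transition state would be central holds: the saddle point is central.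

What does the climb cost? For the energies, what follows is electronic energy at ωB97M-V/def2-TZVP on geometries from B3LYP-D3(BJ)/def2-SVP in the gas phase wherever nothing else is named, with each barrier counted from the minimum at the reactant end of the path. Between the two ends the calculation finds a reaction energy of 1.4 kcal/mol in electronic energy between the minima at the two ends of the path at ωB97M-V/def2-TZVP//B3LYP-D3(BJ)/def2-SVP in the gas phase. Reaching the saddle point takes a barrier of 72.9 kcal/mol in electronic energy above the minimum at the reactant end of the path at ωB97M-V/def2-TZVP//B3LYP-D3(BJ)/def2-SVP in the gas phase. The blind forecast of 60.0 kcal/mol for the barrier in electronic energy above the minimum at the reactant end of the path at ωB97M-V/def2-TZVP//B3LYP-D3(BJ)/def2-SVP in the gas phase was 12.9 kcal/mol too low.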